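Let us start with what is drawn. The ketone `FC(F)[C:1](C1OCCO1)=[O:5]` has O5 double-bonded to C1, and C1 carries a difluoromethyl group and a 1,3-dioxolan-2-yl group. Its partner is the alcohol `C[CH2:8][OH:6]`, with H8 on C8 and H6 on O6. The whole step reads `C[CH2:8][OH:6].FC(F)[C:1](C1OCCO1)=[O:5]>>C[CH:8]=[O:6].FC(F)[C@@H:1](C1OCCO1)[OH:5]`. So H8-C1 forms and H6-O5 forms, while H8-C8 breaks and O6-H6 breaks; C8-O6 rises to a double bond and C1-O5 drops to a single bond. Our second member, `FC(F)[C:1](c1ccncc1)=[O:5]`, keeps the difluoromethyl group and meets the same alcohol, with a 4-pyridyl group on C1 in place of the 1,3-dioxolan-2-yl group. The one change sits directly on C1, an atom that gains a bond.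

What might we look for from the structures alone? The forecaster reasoned that the 1,3-dioxolan-2-yl group would pull electrons inductively from the carbonyl. It argued that this group would give up no conjugation as C1 turned tetrahedral. The forecaster expected the 4-pyridyl ring to pull as well, but it reasoned that its conjugation with the carbonyl would be interrupted at the transition state. The forecaster concluded that the 1,3-dioxolan-2-yl member should have the lower barrier, and it guessed a size for the gap.

Here the level is ωB97M-V/def2-TZVP//B3LYP-D3(BJ)/def2-SVP in the gas phase, energies are told in electronic energy and a barrier is measured from the separated molecules, save where something else is named. The blind forecast that the 1,3-dioxolan-2-yl member would have the lower barrier holds: the barrier in electronic energy above the separated molecules at ωB97M-V/def2-TZVP//B3LYP-D3(BJ)/def2-SVP in the gas phase for the 1,3-dioxolan-2-yl member, 19.8 kcal/mol, is lower than that for the 4-pyridyl member, 25.9 kcal/mol. As for the size, the blind forecast of 3.0 kcal/mol for the gap by which the 1,3-dioxolan-2-yl member would lie below the other, both barriers taken in electronic energy above the separated molecules at ωB97M-V/def2-TZVP//B3LYP-D3(BJ)/def2-SVP in the gas phase, came out 3.1 kcal/mol too small. Put from the other side, the barrier in electronic energy above the separated molecules at ωB97M-V/def2-TZVP//B3LYP-D3(BJ)/def2-SVP in the gas phase of the 4-pyridyl member lies 6.1 kcal/mol above that of the 1,3-dioxolan-2-yl member. On the same board we note that the barrier in electronic energy above the separated molecules at B3LYP-D3(BJ)/def2-SVP in the gas phase for the 1,3-dioxolan-2-yl member, 9.5 kcal/mol, is lower than that for the 4-pyridyl member, 16.9 kcal/mol.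

Now we turn to the two transition states. Before we go on, the bond orders are of Wiberg's kind, in the IAO basis, at B3LYP-D3(BJ)/def2-SVP. We begin at C1, where the change sits, with the bonds that H8 makes and leaves. The two members are about the same in the H8-C1 distance, the H8-C8 distance, the share of its change in bond order that H8-C1 has made and the share of its change in bond order that H8-C8 has made, all at the transition state. Within each member, H8-C8 and H8-C1 are about equally far along at the transition state of the 1,3-dioxolan-2-yl member, and at the transition state of the 4-pyridyl member, H8-C8 and H8-C1 are about equally far along.

Then we follow H6, between O6 and O5. H6-O5 at the transition state of the 1,3-dioxolan-2-yl member, 1.29 Å, is longer than that bond at the transition state of the 4-pyridyl member, 1.23 Å. At the other end of that hydrogen, O6-H6 at the transition state of the 4-pyridyl member, 1.16 Å, is longer than that bond at the transition state of the 1,3-dioxolan-2-yl member, 1.11 Å. In terms of bond order, H6-O5 has covered 42% of the way to its product bond order at the transition state of the 1,3-dioxolan-2-yl member, and H6-O5 has covered 47% of the way to its product bond order at the transition state of the 4-pyridyl member. Set against its partner bond, at the transition state of the 1,3-dioxolan-2-yl member, H6-O5 and O6-H6 are about equally far along, and at the transition state of the 4-pyridyl member, H6-O5 and O6-H6 are about equally far along. Taking the whole path into view, the transition state is central in both members.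

Where does the step end? The reaction energy in electronic energy between the separate, relaxed molecules of the two sides at ωB97M-V/def2-TZVP//B3LYP-D3(BJ)/def2-SVP in the gas phase for the 4-pyridyl member, -4.6 kcal/mol, is higher than that for the 1,3-dioxolan-2-yl member, -10.1 kcal/mol.

Does the H6-O5 distance at the transition state go along with the barrier here?

In this pair the lower barrier in electronic energy above the separated molecules at ωB97M-V/def2-TZVP//B3LYP-D3(BJ)/def2-SVP in the gas phase goes with the longer H6-O5 distance at the transition state.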